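What does it do to a proton shift from carbon to nitrogen within an aziridine ring when the group on the carbon that gives up the hydrogen is exchanged? The two reactions differ in that group alone. In the cyano member, `N#C[C@H:3]1C[NH:2]1>>N#C[C-:3]1C[NH2+:2]1`, a cyano group stands on C3; in the methoxymethyl member, `COC[C@H:3]1C[NH:2]1>>COC[C-:3]1C[NH2+:2]1`, a methoxymethyl group takes its place. The varied group thus sits directly on a reacting atom. C3 and N2 are neighbours in the ring, and H3 moves from one to the other: C3-H3 breaks and N2-H3 forms. The three reacting atoms make up a ring of three atoms at the transition state. As drawn, each product carries a negative formal charge on C3 and a positive one on N2.

Several things are open. How high is the climb for each member? How far has each of the two bonds come at the saddle point? Where does the step end in energy?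

For the energies, what follows is electronic energy at ωB97M-V/def2-TZVP on geometries from B3LYP-D3(BJ)/def2-SVP in the gas phase wherever nothing else is named, with each barrier counted from the minimum at the reactant end of the path. At this level of theory, the barrier of the cyano member and that of the methoxymethyl member lie 0.9 kcal/mol apart, which counts as about the same.

The transition states come next, and the bond orders are of Wiberg's kind, in the IAO basis, at B3LYP-D3(BJ)/def2-SVP. The group stands on C3. The bond from C3 to H3 is the natural starting point. The calculation gives that C3-H3 has made 57% of its change in bond order at the transition state of the cyano member, and that N2-H3 has made 53% of its change in bond order. In the methoxymethyl member, C3-H3 has made 58% of its change in bond order at the transition state of the methoxymethyl member, and N2-H3 has made 55% of its change in bond order. Set side by side at this level, the two members are about the same in the mean share of their change in bond order that the two forming and breaking bonds have made, the share of its change in bond order that N2-H3 has made, the share of its change in bond order that C3-H3 has made and the synchronicity, all at the transition state. As for the place of the saddle point on the path, the calculation finds that the transition state is central in both members.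

There remains the end of the step, where the formal negative charge rests on the carbon that bears the varied group. According to the calculation, the reaction energy in electronic energy between the minima at the two ends of the path at ωB97M-V/def2-TZVP//B3LYP-D3(BJ)/def2-SVP in the gas phase for the methoxymethyl member, 46.5 kcal/mol, is higher than that for the cyano member, 41.4 kcal/mol.

How do the barriers look at the level of the geometries themselves? There the calculation gives a barrier of 61.7 kcal/mol at B3LYP-D3(BJ)/def2-SVP for the cyano member and a barrier of 64.0 kcal/mol at B3LYP-D3(BJ)/def2-SVP for the methoxymethyl member.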